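The question is how high the barrier stands on each of the two ways in which the azide `[N-]=[N+]=Nc1ccc(Cl)cc1` and the alkyne `C#Cc1ccoc1` can join into a ring of five atoms.

The answer starts from the labelled azide, `Clc1ccc([N:3]=[N+:8]=[N-:1])cc1`. N3 carries the chlorophenyl ring, N8 is the central nitrogen, and N1 is the bare terminal nitrogen. In the labelled alkyne, `c1cc([C:2]#[CH:4])co1`, C2 carries the furan ring and its partner C4 carries only a hydrogen. Each end of the azide must find one end of the alkyne, and that can happen in two ways.

On the path named substituted carbon at substituted nitrogen, drawn as `Clc1ccc([N:3]=[N+:8]=[N-:1])cc1.c1cc([C:2]#[CH:4])co1>>Clc1ccc(-[n:3]2[n:8][n:1][cH:4][c:2]2-c2ccoc2)cc1`, N3-C2 and N1-C4 form. In its product, `Clc1ccc(-n2nncc2-c2ccoc2)cc1`, the chlorophenyl ring and the furan ring stand on adjacent ring atoms. On the path named substituted carbon at terminal nitrogen, drawn as `Clc1ccc([N:3]=[N+:8]=[N-:1])cc1.c1cc([C:2]#[CH:4])co1>>Clc1ccc(-[n:3]2[n:8][n:1][c:2](-c3ccoc3)[cH:4]2)cc1`, N3-C4 and N1-C2 form. In its product, `Clc1ccc(-[n:3]2[cH:4][c:2](-c3ccoc3)[n:1][n:8]2)cc1`, C4 lies between the two atoms that carry these rings. N3-N8 and N8-N1 stay in the new ring on either path.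

The forecaster reasoned that N3 would carry the larger coefficient in the azide's filled frontier orbital and that C4 would carry the larger one in the alkyne's empty orbital. It thought that the better electronic match would pair N3 with C4 and N1 with C2. The forecaster reasoned that the two rings would have to approach each other closely on the path that joins N3 to C2. The forecaster expected that the substituted carbon at terminal nitrogen path would have the lower barrier.

Unless something else is named, barriers are counted from the separated molecules and given in electronic energy, in the gas phase, at ωB97M-V/def2-TZVP//B3LYP-D3(BJ)/def2-SVP. The blind forecast that the substituted carbon at terminal nitrogen path would have the lower barrier does not hold: the barrier in electronic energy above the separated molecules at ωB97M-V/def2-TZVP//B3LYP-D3(BJ)/def2-SVP in the gas phase on the substituted carbon at terminal nitrogen path, 19.9 kcal/mol, and that on the substituted carbon at substituted nitrogen path, 18.9 kcal/mol, are about the same.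

Each path can now be followed to its transition state. Bond orders are Wiberg bond orders in the IAO basis, at B3LYP-D3(BJ)/def2-SVP. On the path that joins N3 to C2, the calculation finds that N3-C2 has covered 17% of the way to its product bond order at the transition state of the substituted carbon at substituted nitrogen path, and N1-C4 has covered 27% of the way to its product bond order. Turning to the path that joins N3 to C4, N3-C4 has covered 22% of the way to its product bond order at the transition state of the substituted carbon at terminal nitrogen path, and N1-C2 has covered 23% of the way to its product bond order. N1-C2 and N3-C4 are about equally far along at the transition state of the substituted carbon at terminal nitrogen path.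

Now the two barriers side by side: the barrier in electronic energy above the separated molecules at ωB97M-V/def2-TZVP//B3LYP-D3(BJ)/def2-SVP in the gas phase of the substituted carbon at substituted nitrogen path and that of the substituted carbon at terminal nitrogen path lie 1.0 kcal/mol apart, which counts as about the same. The substituted carbon at substituted nitrogen path and the substituted carbon at terminal nitrogen path lie too close to name a winner.

What sets the two transition states apart? On their position along the path, the transition state is early in both paths. In the computed structures, the mean share of their change in bond order that the two forming bonds have made at the transition state of the substituted carbon at terminal nitrogen path, 22%, and that at the transition state of the substituted carbon at substituted nitrogen path, 22%, are about the same. On the balance between the two forming bonds, the synchronicity at the transition state of the substituted carbon at substituted nitrogen path, 0.78, is smaller than that at the transition state of the substituted carbon at terminal nitrogen path, 0.99.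

The two products come next, and the reaction energy in electronic energy between the separate, relaxed molecules of the two sides at ωB97M-V/def2-TZVP//B3LYP-D3(BJ)/def2-SVP in the gas phase on the substituted carbon at terminal nitrogen path, -71.8 kcal/mol, and that on the substituted carbon at substituted nitrogen path, -71.0 kcal/mol, are about the same. Last comes the same pair of paths in the method of the geometries, where the barrier in electronic energy above the separated molecules at B3LYP-D3(BJ)/def2-SVP in the gas phase on the substituted carbon at terminal nitrogen path, 14.1 kcal/mol, is higher than that on the substituted carbon at substituted nitrogen path, 12.5 kcal/mol.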